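`O=C1CC[N+:4](=[CH2:3])[N-:1]1.C[CH:6]=[CH2:9]>>C[C@@H:6]1[CH2:3][N:4]2CCC(=O)[N:1]2[CH2:9]1`

`O=C1CC[N+:4](=[CH2:3])[N-:1]1.C=CC[CH:6]=[CH2:9]>>C=CC[C@H:6]1[CH2:3][N:4]2CCC(=O)[N:1]2[CH2:9]1`

Each of the two reactions drawn here, read from left to right, is a 1,3-dipolar cycloaddition of an azomethine imine to an alkene.

The single change between the two structures is the group on C6: the methyl member carries a methyl group there, the allyl member an allyl group. The azomethine imine is the same in both members, a five-membered ring of N1, N4, two methylene carbons and a carbonyl carbon bonded to N1. N4 carries the formal positive charge and a double bond to the exocyclic carbon C3; N1 carries the formal negative charge. The alkene of the methyl member is propene, with C6 doubly bonded to the terminal carbon C9. In the allyl member it is a five-carbon chain with a double bond at each end; C6 and C9 make up one of these, and the other belongs to the allyl group and stays as drawn in the product. In both reactions C3-C6 forms and N1-C9 forms. C3-N4 drops to a single bond, and C6-C9 drops to a single bond. The changed group stands directly on C6, an atom that takes on a new bond. Each product is neutral and bicyclic: N1, N4, C3, C6 and C9 make up a new five-membered ring, which shares the N1-N4 bond with the ring of the azomethine imine. C6 is a stereocentre in each product, bearing the methyl group in the methyl member and the allyl group in the allyl member.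

At 1.0 kcal/mol or less a gap counts as too close to call; the zero of both barriers is the separated molecules; the energies at both levels rest on the geometries optimised at B3LYP-D3(BJ)/def2-SVP; the barriers are given in electronic energy, in the gas phase.

For the methyl member the barrier at B3LYP/def2-SVP is 15.9 kcal/mol, for the allyl member it is 16.0 kcal/mol; the gap, 0.1 kcal/mol, is too close to call.

At B3LYP-D3(BJ)/def2-SVP one finds a barrier of 7.9 kcal/mol for the methyl member and of 6.2 kcal/mol for the allyl member: the allyl member has the lower barrier, by 1.7 kcal/mol.

The barriers move by -8.0 kcal/mol for the methyl member and by -9.8 kcal/mol for the allyl member between B3LYP/def2-SVP and B3LYP-D3(BJ)/def2-SVP; the gap, the allyl member's barrier less the methyl member's, goes from +0.1 kcal/mol to -1.7 kcal/mol: a move of 1.8 kcal/mol.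

Over 94 counted pairs, made of 113 reactions of this class, the median size of a barrier's move is 9.3 kcal/mol, that of a gap's move 0.8 kcal/mol; 1.5 kcal/mol or less is the move of eight gaps in ten; taken over the 62 pairs whose gap is called at B3LYP/def2-SVP: the same order at B3LYP-D3(BJ)/def2-SVP in 52, the other order in none, too close to call in 10; this pair is one of those counted.

If a further pair of this class is in question, the gap at B3LYP-D3(BJ)/def2-SVP is estimated as the gap at B3LYP/def2-SVP, plus or minus 1.5 kcal/mol in eight cases of ten; against a gap's 0.8 kcal/mol, a barrier's own median move is 9.3 kcal/mol: twice as much or more; how true either level is lies outside these numbers.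

Worked on this pair: a move of 1.8 kcal/mol, beyond the allowance of 1.5 kcal/mol; the order of the two is too close to call at B3LYP/def2-SVP and called at B3LYP-D3(BJ)/def2-SVP, with the allyl member the lower.

How often such an estimate holds was counted on some computed cases of the class; for further cases it may hold less often.

The members are compared by their endo transition states, and the exo ones are left out.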